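What does it cost to open the sulfur ring of this molecule into a chain?

The drawn reaction is `Fc1ccc([C@H:1]2[CH:8]=[CH:4][S:5]2)cc1>>Fc1ccc(/[CH:1]=[CH:8]/[CH:4]=[S:5])cc1`.

As drawn, from left to right, this step is a four-electron ring opening of a 2H-thiete.

The reactant holds a four-membered ring with one sulfur atom and three carbon atoms. Reading round it, C1 is bonded to S5 and to C8, C8 and C4 share the double bond of the ring, and C4 closes the circuit to S5. C1 also carries the fluorophenyl group and one hydrogen, so the aryl ring stands directly on one end of the bond that has to go.

One bond breaks as drawn: S5-C1. The drawing shows no bond forming between atoms that were apart. The other changes lie inside the old ring skeleton. S5-C4 rises to a double bond. C8-C1 rises to a double bond. C4-C8 drops to a single bond. The product is an open chain with the fluorophenyl group at one end and sulfur at the other.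

How long is the breaking bond when the system passes over the saddle point? The optimised structures have S5-C1 measuring 1.91 Å at the reactant end of the path and S5-C1 measuring 2.49 Å at the transition state.

How far has each bond travelled by then? Charges are IAO charges and bond orders are Wiberg bond orders in the IAO basis, at B3LYP-D3(BJ)/def2-SVP. The calculation finds a bond order of 0.52 for S5-C1 at the transition state, and S5-C1 has made 51% of its change in bond order. The bonds of the carbon-sulfur skeleton appear as a bond order of 1.33 for S5-C4, a bond order of 1.21 for C8-C1 and a bond order of 1.63 for C4-C8.

Do these changes run in one sweep or in separate phases, and where between reactant and product does the saddle point lie? Along the path the bonds change in one stage, and this is a central transition state.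

Which end of the breaking bond takes up electrons as it stretches, sulfur or carbon? The charges begin with S5 with a charge of 0.09 e at the reactant end of the path and C1 with a charge of -0.14 e. Next come S5 with a charge of -0.09 e at the transition state and C1 with a charge of -0.04 e.

That leaves the price of the opening, and the place where the step ends. The level is ωB97M-V/def2-TZVP//B3LYP-D3(BJ)/def2-SVP in the gas phase, the energies are given in electronic energy and a barrier is counted from the reactant at its lowest located minimum, unless something else is named. For the climb, the calculation has a 21.6 kcal/mol barrier in electronic energy above the reactant at its lowest located minimum at ωB97M-V/def2-TZVP//B3LYP-D3(BJ)/def2-SVP in the gas phase.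

The open chain closes the step with a reaction energy of -7.1 kcal/mol in electronic energy between the reactant and the product, each at its lowest located minimum at ωB97M-V/def2-TZVP//B3LYP-D3(BJ)/def2-SVP in the gas phase.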